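Start with what you can read off the drawing. Here is the reaction: `C[c:10]1[n:6][cH:11][cH:4][n:8][n:7]1.CN(C)C(=O)[CH:3]=[CH2:9]>>CN(C)C(=O)[C@@H:3]1[C@@H:4]2[CH:11]=[N:6][C@@:10](C)([N:7]=[N:8]2)[CH2:9]1`. In the ring, C10 carries the methyl group and has N6 and N7 as neighbours, while C4 carries a hydrogen and has N8 and C11 as neighbours. On the other partner, C3 carries the dimethylamide group and C9 is the methylene end. As drawn, from left to right, this step is a Diels-Alder reaction of an azine with an alkene.

What must change? Two bonds form, C10-C9 and C4-C3. C9-C3 drops to a single bond, N7-N8 rises to a double bond and N6-C11 rises to a double bond.

Now, what would you guess from these structures alone? The forecaster reasoned that the three ring nitrogens would make the ring poor in electrons. It thought the amide carbonyl would leave the partner's double bond poor in electrons too. Such a mismatched pair should face a climb above that of a matched pair. The forecaster expected C10-C9 to run ahead and C4-C3 to lag. C9 should be the exposed end with the larger orbital lobe, and the forecaster mistook C10 for the most electrophilic ring position, which in this triazine is C11. The transition state would sit midway along the path, and the path would run through a single stage with no intermediate.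

Let us walk the path, and fix the conventions first. Barriers are counted from the complex of the two partners; unless something else is named they are given in electronic energy, in the gas phase, at B3LYP-D3(BJ)/def2-SVP. The charges are IAO charges and the bond orders are of Wiberg's kind, in the IAO basis.

Where does the transition state lie? The transition state lies at 55% of the stretch of the path in which the bonds change. Take C10-C9 and C4-C3 at that point: at 55% of the stretch of the path in which the bonds change the electronic energy at B3LYP-D3(BJ)/def2-SVP in the gas phase is 23.7 kcal/mol above the complex of the two partners, with C10-C9 at 2.06 Å (bond order 0.44), C4-C3 at 2.15 Å (0.39).

How high is the climb? The calculation gives a barrier in electronic energy above the complex of the two partners at B3LYP-D3(BJ)/def2-SVP in the gas phase that comes to 23.7 kcal/mol. Beside it stands a barrier in electronic energy above the complex of the two partners at ωB97M-V/def2-TZVP//B3LYP-D3(BJ)/def2-SVP in the gas phase that comes to 24.7 kcal/mol. The blind forecast of 24.0 kcal/mol for the barrier in electronic energy above the complex of the two partners at B3LYP-D3(BJ)/def2-SVP in the gas phase lies 0.3 kcal/mol over the calculated value and counts as a hit. As for the place of the saddle point, the blind forecast that the transition state would be central holds: judged by how far the bond changes have come, the transition state is central.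

Do the two new bonds change together or one after the other? At the transition state, C10-C9 and C4-C3 are about equally far along. C10-C9 is half changed at 57% of the stretch of the path in which the bonds change, and C4-C3 is half changed at 61% of that stretch. The blind forecast that C10-C9 would change before C4-C3 along the path stays open: the calculation does not settle it. Turning to the shape of the path, the forecast that the path would run in one stage holds: along the path the bonds change in one stage.

Look once more at C10-C9 and C4-C3: at 96% of the stretch of the path in which the bonds change the electronic energy at B3LYP-D3(BJ)/def2-SVP in the gas phase is 1.0 kcal/mol above the complex of the two partners, with C10-C9 at 1.65 Å (bond order 0.89), C4-C3 at 1.73 Å (0.84). The point at 96% of that stretch is not the path's end: its energy stands 5.8 kcal/mol above the minimum at the product end of the path. The whole step comes with a reaction energy in electronic energy between the minima at the two ends of the path at B3LYP-D3(BJ)/def2-SVP in the gas phase that comes to -4.8 kcal/mol. This step's reaction energy is better taken from ωB97M-V/def2-TZVP, which on the same geometries gives -11.2 kcal/mol.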